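The forecaster judged at first sight that a ketene and an aldehyde would close to a beta-lactone. Let us put both molecules on the board and go slowly, one item at a time: partner A is `O=[C:3]=[CH:9]Cl`, which bears C3 and C9, and partner B is `CC(C)(C)[CH:2]=[O:1]`, which bears O1 and C2. The product as drawn has a four-membered ring of three carbons and one oxygen. Two bonds form, C9-C2 and C3-O1, while C9-C3 and C2-O1 each drop to a single bond.

Now we follow the forecaster from those drawings toward the transition state. The forecaster reasoned that C3 was the electrophilic centre of the cumulene and a very good acceptor for O1. It expected C3-O1 to be fairly advanced at the transition state, and it expected C9-C2 to be still long there. The forecaster argued that the chlorine on C9 would weaken the nucleophilic side of that carbon and hold C9-C2 back. The forecaster concluded that one advanced bond and one lagging bond made a central transition state overall. The forecaster reasoned that the new four-membered ring and the lost cumulene would both have to be paid for in the barrier.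

We turn to the calculation and begin with the shape of the route. The path has a single stage. For a yardstick we write down the closed ring, with C9-C2 at 1.55 Å at the product end of the path and C3-O1 at 1.36 Å. Now we go back along the route to the top of the pass. The optimised structure has C9-C2 at 2.29 Å at the transition state. The forecast of 2.35 Å for C9-C2 was 0.06 Å too long, which counts as a hit. The other forming bond appears on the board as C3-O1 at 1.85 Å. The forecast of 1.85 Å for C3-O1 was exactly right, which counts as a hit.

Lengths are one way of describing a bond, and electron counts are another. One convention belongs on the board here: the charges are IAO charges and the bond orders are of Wiberg's kind, in the IAO basis, at B3LYP-D3(BJ)/def2-SVP. The two new bonds appear as C9-C2 with a bond order of 0.26 at the transition state and C3-O1 with a bond order of 0.38. Beside them we write the two old ones, C9-C3 with a bond order of 1.37 and C2-O1 with a bond order of 1.45. Now the journey from one end to the other: C9-C2 has made 27% of its change in bond order, and C3-O1 has made 36% of its change in bond order. The calculation assigns a synchronicity of 0.86 at the transition state. The two forming bonds have made 31% of their change in bond order on average at the transition state. Turning to where the saddle point lies on the route, the blind forecast that the transition state would be central does not hold: the saddle point is early.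

Next we draw the frontier levels of the two molecules side by side. For the first column we have the HOMO of partner A at -6.6 eV at B3LYP-D3(BJ)/def2-SVP and the LUMO of partner A at -2.2 eV at B3LYP-D3(BJ)/def2-SVP. The second column holds the HOMO of partner B at -6.9 eV at B3LYP-D3(BJ)/def2-SVP and the LUMO of partner B at -0.7 eV at B3LYP-D3(BJ)/def2-SVP. Which pairing of occupied and empty levels lies closer? The gap from the HOMO of partner A to the LUMO of partner B at B3LYP-D3(BJ)/def2-SVP, 5.9 eV, is larger than the gap from the HOMO of partner B to the LUMO of partner A at B3LYP-D3(BJ)/def2-SVP, 4.7 eV. And how much charge crosses between the partners? Partner A has taken up 0.03 e of charge at the transition state, and partner B has given up 0.03 e of charge at the transition state.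

That leaves the energies. We fix the terms for them now: unless something else is named, an energy here is an electronic energy at ωB97M-V/def2-TZVP on geometries from B3LYP-D3(BJ)/def2-SVP in the gas phase, and a barrier is counted from the separated molecules. We start with the two ends of the reaction, where the calculation has a reaction energy of -36.2 kcal/mol in electronic energy between the separate, relaxed molecules of the two sides at ωB97M-V/def2-TZVP//B3LYP-D3(BJ)/def2-SVP in the gas phase. Then we ask what the pass costs, and we begin with the price each partner pays to take up its shape there: the electronic distortion energy of partner B at B3LYP-D3(BJ)/def2-SVP in the gas phase, 6.5 kcal/mol, is smaller than that of partner A, 17.8 kcal/mol. With the interaction entered in our ledger, the 17.8 kcal/mol of electronic energy to distort partner A, the 6.5 kcal/mol of electronic energy to distort partner B and the electronic interaction energy of -10.1 kcal/mol between them add up to the barrier of 14.2 kcal/mol in electronic energy above the separated molecules at B3LYP-D3(BJ)/def2-SVP in the gas phase. The entry we have been working toward is a barrier in electronic energy above the separated molecules at ωB97M-V/def2-TZVP//B3LYP-D3(BJ)/def2-SVP in the gas phase that comes to 17.9 kcal/mol. The blind forecast of 28.0 kcal/mol for the barrier in electronic energy above the separated molecules at ωB97M-V/def2-TZVP//B3LYP-D3(BJ)/def2-SVP in the gas phase was 10.1 kcal/mol too high.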